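`Fc1cc(F)cc(/[CH:6]=[CH:3]/[O:9][CH2:1][CH:5]=[CH2:7])c1`

Six atoms make up the ring in which the bonds change: C6, C3, O9, C1, C5 and C7, and at the saddle point this ring is boat-shaped. The reactant is `Fc1cc(F)cc(/[CH:6]=[CH:3]/[O:9][CH2:1][CH:5]=[CH2:7])c1`, an ether whose oxygen, O9, links two carbon chains. On one side of O9 stands C3, a methine carbon joined by a double bond to C6. C6 is also a methine carbon, and it carries the aryl group, a phenyl ring with a fluorine atom at each of its two meta positions. As drawn, the aryl group and O9 lie on opposite sides of this double bond. On the other side of O9 stands C1, a methylene carbon joined to the methine carbon C5. C5 in turn is joined by a double bond to C7, a methylene end. Read along the chain, the six atoms run from C6 through C3, O9, C1 and C5 to C7. In the reaction, a new bond C6-C7 forms between the two ends of this chain, and O9-C1 breaks. In the same step, C3-O9 rises to a double bond, C1-C5 rises to a double bond, C6-C3 drops to a single bond and C5-C7 drops to a single bond. The product is `Fc1cc(F)cc([C@H:6]([CH2:7][CH:5]=[CH2:1])[CH:3]=[O:9])c1`, an aldehyde. C3 and O9 make up the aldehyde group, which keeps its hydrogen and stands on C6. C6 now has four single bonds, to its hydrogen, the aryl group, C3 and C7, and it is drawn as a stereocentre with one configuration. C7 is a methylene link between C6 and C5, and C1 is the methylene end of the double bond at C5. The aryl group stays on C6, with both fluorine atoms in their meta positions. 54 reactions that we have computed ourselves make up a card of this reaction's class: each, as drawn, a Claisen-type [3,3]-sigmatropic rearrangement of an allyl vinyl or allyl aryl ether, sulfide or amine, each with a path that joins its two ends; all of them are computed here along the path that passes through a boat-shaped saddle point, start from a 1-substituted allyl vinyl ether, and vary in the (E) group on the end carbon of the vinyl part. At ωB97M-V/def2-TZVP//B3LYP-D3(BJ)/def2-SVP in the gas phase, all energies are electronic; a barrier counts from the minimum at the reactant end of the path. From 34.3 kcal/mol to 37.4 kcal/mol run the middle eight tenths of the card's barriers; the median of all is 36.1 kcal/mol. The card's test on itself: each member is left out in turn and given the median of the others; the mean absolute error is 0.9 kcal/mol, and 94% of the estimates lie within two kcal/mol. For this reaction the estimate, the median of the other members, is 36.1 kcal/mol. Calculated, the barrier is 35.9 kcal/mol. That lies inside the span of the card's middle eight tenths. The estimate came out 0.2 kcal/mol too high, a miss smaller than the card's mean error of 0.9 kcal/mol. At the saddle point, C6-C7 measures 2.41 Å to 2.51 Å in eight of ten of the card's reactions, 2.45 Å by the card's estimate and 2.46 Å in the calculation; O9-C1 measures 1.98 Å to 2.04 Å in eight of ten of the card's reactions, 2.01 Å by the card's estimate and 2.02 Å in the calculation. Judged by how far the bond changes have come, the transition state is central.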